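`C[C:8]([CH3:2])=[C:9](C)[C:6](c1ccncc1)=[O:3]`

A: The forecaster pictured a hydrogen on the methyl carbon C2 and the carbonyl oxygen O3 as the pair to watch.

B: On which structures?

A: On these: `C[C:8]([CH3:2])=[C:9](C)[C:6](c1ccncc1)=[O:3]>>C[C:8](=[CH2:2])/[C:9](C)=[C:6](/c1ccncc1)[OH:3]`.

B: What do we call that step?

A: As drawn, from left to right, this step is a [1,5] sigmatropic shift of hydrogen from a methyl group, cis to the carbonyl group, to the oxygen of an enone or enal, giving a dienol.

B: Read the bonds off the drawing for me.

A: H2-C2 breaks and H2-O3 forms. C2-C8 rises to a double bond and C9-C6 rises to a double bond. C8-C9 drops to a single bond and C6-O3 drops to a single bond. The pyridine ring stays on C6 at both ends of the drawing.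

B: Where did the forecaster see the cost of all this?

A: The forecaster reasoned that O3 could reach H2 only from a planar s-cis arrangement of the enone. Reaching that arrangement would cost energy, it argued. The forecaster also argued that the step would be endothermic, since what it mistook for an unactivated methyl carbon-hydrogen bond (the bond is in fact allylic) would break and only a weak oxygen-hydrogen bond would form. The forecaster inferred a free energy barrier from those costs.

B: And the shape of the transition state?

A: The forecaster reasoned that a product lying uphill should put the transition state past the midpoint of hydrogen transfer. It expected H2 to be substantially detached from C2, and it expected the bond to O3 to be nearly formed but still stretched. The forecaster inferred one distance for each of these two bonds from that picture. The forecaster concluded that the transition state would be late.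

B: Then let us go to the calculation. What separates the two ends of the step?

A: Unless something else is named, barriers are counted from the reactant at its lowest located minimum and given in free energy (low modes after Grimme, 1 atm), in the gas phase, at ωB97M-V/def2-TZVP//B3LYP-D3(BJ)/def2-SVP. The step carries a reaction energy of 11.0 kcal/mol in free energy (low modes after Grimme, 1 atm) between the reactant and the product, each at its lowest located minimum at ωB97M-V/def2-TZVP//B3LYP-D3(BJ)/def2-SVP in the gas phase.

B: How high is the climb?

A: The calculation gives a barrier of 29.3 kcal/mol in free energy (low modes after Grimme, 1 atm) above the reactant at its lowest located minimum at ωB97M-V/def2-TZVP//B3LYP-D3(BJ)/def2-SVP in the gas phase. The blind forecast of 42.0 kcal/mol for the barrier in free energy (low modes after Grimme, 1 atm) above the reactant at its lowest located minimum at ωB97M-V/def2-TZVP//B3LYP-D3(BJ)/def2-SVP in the gas phase was 12.7 kcal/mol too high.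

B: Take the bond that is lost.

A: The path opens with an H2-C2 distance of 1.10 Å at the reactant end of the path and reaches an H2-C2 distance of 1.37 Å at the transition state. The forecast of 1.38 Å for H2-C2 was 0.01 Å too long, which counts as a hit.

B: Now the bond to oxygen.

A: The optimised structure has an H2-O3 distance of 1.25 Å. The forecast of 1.22 Å for H2-O3 was 0.03 Å too short, which counts as a hit. The path finishes with an H2-O3 distance of 0.97 Å at the product end of the path.

B: What moves at the top of the climb?

A: The structure there carries a single imaginary frequency of 1755i cm-1. Of the stretching of the two forming and breaking bonds in the imaginary mode, H2-C2 makes up 45%.

B: How does the charge sit on the atoms involved?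

A: Bond orders are Wiberg bond orders in the IAO basis and charges are IAO charges, at B3LYP-D3(BJ)/def2-SVP. The transferring hydrogen goes from H2 with a charge of 0.14 e at the reactant end of the path to H2 with a charge of 0.27 e at the transition state. On the carbon end the pair is C2 with a charge of -0.39 e at the reactant end of the path and C2 with a charge of -0.45 e at the transition state. On the oxygen end the pair is O3 with a charge of -0.41 e at the reactant end of the path and O3 with a charge of -0.43 e at the transition state.

B: And the skeleton between those two ends?

A: The carbon frame shows C2-C8 with a bond order of 1.36 and C8-C9 with a bond order of 1.34. Toward the oxygen stand C9-C6 with a bond order of 1.36 and C6-O3 with a bond order of 1.39.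

B: How far have the two bonds to the hydrogen come?

A: The transferring hydrogen has H2-O3 with a bond order of 0.41 and H2-C2 with a bond order of 0.44. H2-O3 has made 50% of its change in bond order, and H2-C2 has made 55% of its change in bond order. The two forming and breaking bonds have made 53% of their change in bond order on average. H2-C2 and H2-O3 are about equally far along at the transition state, with a synchronicity of 0.96 at the transition state.

B: What does that make of the path as a whole?

A: The path has a single stage. The blind forecast that the transition state would be late does not hold: this is a central transition state.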